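Start with what hangs on the two carbons that matter. The reactant `CSC(=S)O[CH2:2][CH2:1][O:7][C:6](C)=[O:8]` is a two-carbon chain with an oxygen at each end. C1 is a methylene carbon that carries the acetate through O7. C2 is its neighbour, also a methylene, and it carries the oxygen of a xanthate group, which ends in a methylthio group. The acetate carbon C6 bears the carbonyl oxygen O8 and a methyl group. H2 is one of the hydrogens on C2.

The products are `[CH2:1]=[CH:2]OC(=S)SC` and `C[C:6](=[O:7])[OH:8]`. To get there, H2-C2 breaks, C1-O7 breaks, and H2-O8 forms. C2-C1 rises to a double bond. Within the acetate the two oxygens swap roles: O7-C6 rises to a double bond, and C6-O8 drops to a single bond. The reacting atoms H2, C2, C1, O7, C6 and O8 close a ring of six atoms at the transition state. The xanthate group stays on C2 throughout and ends up on the vinyl carbon.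

What would one say from the structures alone? The forecaster reasoned that the xanthate oxygen on C2 should pull electrons and make H2 easier to take off as a proton. It thought that the lone pairs of that oxygen could also stabilise the growing double bond. The forecaster argued that C1 would have no group to support positive character as the acetate leaves. Weighing the two, it expected a barrier somewhat under that of a simple primary acetate. The forecaster pictured the hydrogen in flight at the saddle point, and it expected the loss of H2-C2 to run ahead of the making of H2-O8. The forecaster judged that the transition state should sit in the middle of the path. The forecaster assumed one saddle with no intermediate, so it expected a single stage.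

Now to the calculation, with two conventions stated up front: the level is B3LYP-D3(BJ)/def2-SVP in the gas phase and the energies are given in electronic energy, unless something else is named; a barrier is counted from the minimum at the reactant end of the path. Also, bond orders are Wiberg bond orders in the IAO basis.

The place to look at the reactant end is the gap from H2 to the carbonyl oxygen, next to the two bonds that have to go. 5% into the stretch of the path in which the bonds change, the electronic energy at B3LYP-D3(BJ)/def2-SVP in the gas phase stands at 18.2 kcal/mol above the minimum at the reactant end of the path; H2-O8 is 1.80 Å long (bond order 0.05), H2-C2 is 1.09 Å long (0.87), C1-O7 is 1.58 Å long (0.86).

The next question is where the top of the hill lies. The transition state comes at 51% of the stretch of the path in which the bonds change. On its position: the blind forecast that the transition state would be central holds: judged by how far the bond changes have come, the transition state is central.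

How high is it? The path tops out at a barrier of 49.9 kcal/mol in electronic energy above the minimum at the reactant end of the path at B3LYP-D3(BJ)/def2-SVP in the gas phase. A single-point energy on the same geometry yields a barrier of 54.7 kcal/mol in electronic energy above the minimum at the reactant end of the path at ωB97M-V/def2-TZVP//B3LYP-D3(BJ)/def2-SVP in the gas phase. Against the path's own figure, the blind forecast of 44.0 kcal/mol for the barrier in electronic energy above the minimum at the reactant end of the path at B3LYP-D3(BJ)/def2-SVP in the gas phase lies 5.9 kcal/mol under the calculated value.

What about the sequence of the hydrogen's two bonds? The blind forecast that H2-C2 would change before H2-O8 along the path stays open: the calculation does not settle it.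

Beyond the top, the things to check are whether H2 has settled on O8 and how wide the gap between C1 and O7 has become. 94% into the stretch of the path in which the bonds change, the electronic energy at B3LYP-D3(BJ)/def2-SVP in the gas phase stands at 29.4 kcal/mol above the minimum at the reactant end of the path; H2-O8 is 0.98 Å long (bond order 0.77), H2-C2 is 1.89 Å long (0.05), C1-O7 is 2.19 Å long (0.08).

That leaves the overall shape of the path. The blind forecast that the path would run in one stage holds: the path runs in one stage.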